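One bond has to be made and one broken in `C[C:1](=[O:3])[N:2](C)[SiH2:7]C1CCCC1>>C/[C:1]([O:3][SiH2:7]C1CCCC1)=[N:2]\C`: Si7-O3 forms and Si7-N2 breaks. Silicon leaves N2 and ends on O3, and both of these atoms stay attached to C1. That is not the whole of the drawing. N2-C1 rises to a double bond, and C1-O3 drops to a single bond. The methyl group on C1, the methyl group on N2 and the ring of five carbons on silicon stay where they are. As drawn, from left to right, this step is a 1,3-shift of a silyl group from nitrogen to oxygen.

What has to be known before any number can be weighed? To begin with, where the geometries come from: the saddle point and the minima on both sides were optimised at B3LYP-D3(BJ)/def2-SVP, and every other level here is a single point on those geometries. How high is the saddle point at that level? What do the other levels give for it? And how far does each of them stand from the geometry's own value?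

Unless something else is named, an energy here is an electronic energy at B3LYP-D3(BJ)/def2-SVP in the gas phase and a barrier is counted from the minimum at the reactant end of the path. For the climb itself, the calculation finds a barrier that comes to 15.4 kcal/mol in electronic energy above the minimum at the reactant end of the path at B3LYP-D3(BJ)/def2-SVP in the gas phase. Is that number tied to its level? One single point yields a barrier that comes to 13.2 kcal/mol in electronic energy above the minimum at the reactant end of the path at ωB97M-V/def2-TZVP//B3LYP-D3(BJ)/def2-SVP in the gas phase. The second single point yields a barrier that comes to 14.4 kcal/mol in electronic energy above the minimum at the reactant end of the path at ωB97X-D/def2-TZVP//B3LYP-D3(BJ)/def2-SVP in the gas phase.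

The barrier leaves one thing open: what separates the two ends of the step? The geometry's own level returns a 6.3 kcal/mol reaction energy in electronic energy between the minima at the two ends of the path at B3LYP-D3(BJ)/def2-SVP in the gas phase. The first single point returns a 4.8 kcal/mol reaction energy in electronic energy between the minima at the two ends of the path at ωB97M-V/def2-TZVP//B3LYP-D3(BJ)/def2-SVP in the gas phase. The second returns a 6.0 kcal/mol reaction energy in electronic energy between the minima at the two ends of the path at ωB97X-D/def2-TZVP//B3LYP-D3(BJ)/def2-SVP in the gas phase.

What remains is the distance of each barrier from the geometry's own value. Taking ωB97M-V/def2-TZVP to begin with, in electronic energy in the gas phase, the change from B3LYP-D3(BJ)/def2-SVP to ωB97M-V/def2-TZVP//B3LYP-D3(BJ)/def2-SVP lowers the barrier, counted from the minimum at the reactant end of the path, by 2.2 kcal/mol. Turning to ωB97X-D/def2-TZVP, in electronic energy in the gas phase, the change from B3LYP-D3(BJ)/def2-SVP to ωB97X-D/def2-TZVP//B3LYP-D3(BJ)/def2-SVP moves the barrier, counted from the minimum at the reactant end of the path, by 1.0 kcal/mol: the two values count as about the same.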